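Let us begin with what you can read straight off the drawing: `C[N-:5][N+:8]#[C:4]C(F)(F)F.CC(C)/[CH:6]=[CH:9]/C>>CC(C)[C@H:6]1[N:5](C)[N:8]=[C:4](C(F)(F)F)[C@@H:9]1C`. In the first partner you have a chain of three reacting atoms. N5 carries a methyl group and the formal negative charge. N8, in the middle, carries the formal positive charge and has no group of its own. C4, at the other end of the chain, carries the trifluoromethyl group. In the second partner the reacting atoms are the two alkene carbons. C6 bears an isopropyl group, C9 bears a methyl group, and each keeps one hydrogen.

Now compare the two sides of the arrow. C4-C9 forms and N5-C6 forms, so two new bonds join the partners. C9-C6 drops to a single bond. C4-N8, drawn triple on the left, stands double on the right. The product as drawn has a ring of five atoms. Walk round it and you meet C6, N5, N8, C4 and C9, with the trifluoromethyl group still on C4, the methyl group still on N5, and C6 and C9 drawn as stereocentres.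

What kind of step is this? The step drawn here, read from left to right, is a 1,3-dipolar cycloaddition of a nitrile imine to an alkene.

You need two conventions for the walk along the path. Energies are given in electronic energy at B3LYP-D3(BJ)/def2-SVP in the gas phase and a barrier is counted from the complex of the two partners, unless something else is named. Also, by bond order is meant the Wiberg bond order in the IAO basis.

Now go from the reactant end toward the product end. Where does the transition state lie? The transition state comes at 26% of the stretch of the path in which the bonds change. How far have the bond changes come at that saddle point? Judged by how far the bond changes have come at the transition state, 20% on average (under 40% early, over 60% late), the transition state is early; the per cent of the stretch says where it lies on the way, which is another measure. Put your finger on C4-C9 and N5-C6 at this spot. Once 26% of the stretch of the path in which the bonds change lies behind, the electronic energy at B3LYP-D3(BJ)/def2-SVP in the gas phase has come to 8.5 kcal/mol above the complex of the two partners; C4-C9 measures 2.29 Å (bond order 0.24), N5-C6 measures 2.58 Å (0.16).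

How high is the climb to it? The climb comes to an 8.5 kcal/mol barrier at B3LYP-D3(BJ)/def2-SVP in the gas phase, in electronic energy, above the complex of the two partners. Beside it stands an 11.4 kcal/mol barrier at ωB97M-V/def2-TZVP//B3LYP-D3(BJ)/def2-SVP in the gas phase, in electronic energy, above the complex of the two partners. The path has a single stage.

Now turn again to C4-C9 and N5-C6, this time down on the product side of the saddle point. Once 97% of the stretch of the path in which the bonds change lies behind, the electronic energy at B3LYP-D3(BJ)/def2-SVP in the gas phase has come to 41.0 kcal/mol below the complex of the two partners; C4-C9 measures 1.53 Å (bond order 0.97), N5-C6 measures 1.69 Å (0.86). From the point at 97% of that stretch the energy has 23.3 kcal/mol yet to fall to the minimum at the product end of the path. The calculation gives a -64.3 kcal/mol reaction energy at B3LYP-D3(BJ)/def2-SVP in the gas phase, in electronic energy, between the minima at the two ends of the path.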